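You ask: how high is the barrier for this step, and how much does that number depend on the level of theory?

Two bonds have to be made in `C=C[C:1]([CH:6]=[CH2:5])=[O:9].c1ccc(S[CH:8]=[CH2:7])cc1>>C=C[C:1]1=[CH:6][CH2:5][CH2:7][C@@H:8](Sc2ccccc2)[O:9]1`: C5-C7 and O9-C8. Take the drawing atom by atom. The four atoms C5, C6, C1 and O9 of `C=C[C:1](=[O:9])[CH:6]=[CH2:5]` supply one part of the new ring, and C7 and C8 of `[CH2:7]=[CH:8]Sc1ccccc1` supply the other. As the new bonds close, C1-O9, C5-C6 and C7-C8 each drop to a single bond, and C6-C1 rises to a double bond. The ring of the product holds six atoms: O9, C1, C6, C5, C7 and C8. C8 carries the phenylthio group and stands next to O9, while C1 keeps its vinyl group outside the ring.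

The step drawn here, read from left to right, is a hetero-Diels-Alder reaction of a heterodiene with an alkene.

The saddle point and the minima on both sides were optimised at B3LYP-D3(BJ)/def2-SVP, and every other level here is a single point on those structures. In the calculation, the reacting atoms at the saddle point form a ring of six atoms, and the shape is exo, with phenylthio as the reference group. Three questions are open now. How high is the barrier at the level of the geometry? What does each other level give for the same structures? How far does each of those numbers lie from the first one?

One convention for what comes: unless something else is named, an energy here is an electronic energy at B3LYP-D3(BJ)/def2-SVP in the gas phase and a barrier is counted from the separated molecules. Your starting answer is a 9.4 kcal/mol barrier in electronic energy above the separated molecules at B3LYP-D3(BJ)/def2-SVP in the gas phase.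

Now keep the structures and take the other levels in turn. The next single point gives a 10.3 kcal/mol barrier in electronic energy above the separated molecules at PBE0-D3(BJ)/def2-TZVP//B3LYP-D3(BJ)/def2-SVP in the gas phase. Then comes an 18.5 kcal/mol barrier in electronic energy above the separated molecules at ωB97M-V/def2-TZVP//B3LYP-D3(BJ)/def2-SVP in the gas phase. The remaining level yields a 15.0 kcal/mol barrier in electronic energy above the separated molecules at ωB97X-D/def2-SVP//B3LYP-D3(BJ)/def2-SVP in the gas phase.

The other end of the path deserves the same treatment, with the product set against the starting molecules. For the level of the geometry, the calculation has a reaction energy that comes to -36.5 kcal/mol in electronic energy between the separate, relaxed molecules of the two sides at B3LYP-D3(BJ)/def2-SVP in the gas phase. Taking the levels in the same sequence, we meet a reaction energy that comes to -39.0 kcal/mol in electronic energy between the separate, relaxed molecules of the two sides at PBE0-D3(BJ)/def2-TZVP//B3LYP-D3(BJ)/def2-SVP in the gas phase. Third in line stands a reaction energy that comes to -34.6 kcal/mol in electronic energy between the separate, relaxed molecules of the two sides at ωB97M-V/def2-TZVP//B3LYP-D3(BJ)/def2-SVP in the gas phase. The sequence closes with a reaction energy that comes to -40.3 kcal/mol in electronic energy between the separate, relaxed molecules of the two sides at ωB97X-D/def2-SVP//B3LYP-D3(BJ)/def2-SVP in the gas phase.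

That leaves your second question, for the barrier, so take the levels once more on those geometries, in the same sequence as before. With B3LYP-D3(BJ)/def2-SVP as the reference, PBE0-D3(BJ)/def2-TZVP//B3LYP-D3(BJ)/def2-SVP moves the barrier, counted from the separated molecules, by no more than 0.9 kcal/mol, in electronic energy in the gas phase: the two values count as about the same. Turning to the next level, with B3LYP-D3(BJ)/def2-SVP as the reference, ωB97M-V/def2-TZVP//B3LYP-D3(BJ)/def2-SVP gives a barrier, counted from the separated molecules, that is 9.1 kcal/mol higher, in electronic energy in the gas phase. And for the remaining one, with B3LYP-D3(BJ)/def2-SVP as the reference, ωB97X-D/def2-SVP//B3LYP-D3(BJ)/def2-SVP gives a barrier, counted from the separated molecules, that is 5.6 kcal/mol higher, in electronic energy in the gas phase.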